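Question: for the step `[BH3-:3][NH3+:8].FC(F)(F)c1cccc(C[CH:9]=[O:6])c1>>[BH2:3][NH2:8].FC(F)(F)c1cccc(C[CH2:9][OH:6])c1`, what does "the barrier" mean, given that one saddle point can be quoted as several numbers?

Start with the left-hand partner. B3 and N8 are bonded to each other, each carrying three hydrogens, and the formal charges are negative on boron and positive on nitrogen. H3 sits on B3 and H8 sits on N8. In the other partner, an aldehyde, C9 carries O6 by a double bond, one hydrogen and a methylene group. That methylene group joins a benzene ring, and a trifluoromethyl group stands meta to it on the ring.

Following the labels, H3 travels from boron to carbon and H8 travels from nitrogen to oxygen. Two bonds form, H3-C9 and H8-O6, and two break, B3-H3 and H8-N8. C9-O6 drops to a single bond.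

The step drawn here, read from left to right, is a transfer of two hydrogens from an amine borane to a carbonyl group.

How high is the saddle point of this transfer, and how does that height depend on the method used for the energy?

Barriers are counted from the complex of the two partners; unless something else is named they are given in electronic energy, in the gas phase, at ωB97M-V/def2-TZVP//B3LYP-D3(BJ)/def2-SVP. The calculation gives the step a 13.3 kcal/mol barrier in electronic energy above the complex of the two partners at ωB97M-V/def2-TZVP//B3LYP-D3(BJ)/def2-SVP in the gas phase.

Now keep the structures fixed and change the energy method alone. On the geometries optimised at B3LYP-D3(BJ)/def2-SVP, the saddle point's and those of the minima on both sides, the barrier in electronic energy above the complex of the two partners in the gas phase comes to 7.6 kcal/mol at B3LYP-D3(BJ)/def2-SVP, 10.4 kcal/mol at B3LYP-D3(BJ)/def2-TZVP, 11.4 kcal/mol at M06-2X/6-31G(d), 12.7 kcal/mol at ωB97X-D/def2-TZVP and 13.3 kcal/mol at ωB97M-V/def2-TZVP.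

Three of these values can also be read against the method that supplied the geometries. Take them in turn. Set against B3LYP-D3(BJ)/def2-SVP, B3LYP-D3(BJ)/def2-TZVP//B3LYP-D3(BJ)/def2-SVP raises the barrier, counted from the complex of the two partners, by 2.8 kcal/mol, both in electronic energy in the gas phase. Next in line, set against B3LYP-D3(BJ)/def2-SVP, M06-2X/6-31G(d)//B3LYP-D3(BJ)/def2-SVP raises the barrier, counted from the complex of the two partners, by 3.8 kcal/mol, both in electronic energy in the gas phase. The third comparison is this one: set against B3LYP-D3(BJ)/def2-SVP, ωB97X-D/def2-TZVP//B3LYP-D3(BJ)/def2-SVP raises the barrier, counted from the complex of the two partners, by 5.1 kcal/mol, both in electronic energy in the gas phase.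

Where does the step lead? The path ends at `[BH2:3][NH2:8]`, with two hydrogens left on each of boron and nitrogen, and at the alcohol `[OH:6][CH2:9]Cc1cccc(C(F)(F)F)c1`, in which C9 carries the former H3 and O6 carries the former H8.

The step shows a reaction energy of -19.4 kcal/mol in electronic energy between the minima at the two ends of the path at B3LYP-D3(BJ)/def2-SVP in the gas phase. The same path has a reaction energy of -19.7 kcal/mol in electronic energy between the minima at the two ends of the path at ωB97M-V/def2-TZVP//B3LYP-D3(BJ)/def2-SVP in the gas phase.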